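Five atoms make up the ring in which the bonds change, and the drawn reaction shows them: `O=C(C(F)(F)F)/[CH:1]=[S+:4]/[O-:6].COCC[C:2]#[CH:9]>>COCC[C:2]1=[CH:9][O:6][S:4][C@@H:1]1C(=O)C(F)(F)F`. The step drawn here, read from left to right, is a 1,3-dipolar cycloaddition of a sulfine (a thiocarbonyl oxide) to an alkyne. This sulfine has two forms, and this step starts from the one with the larger group on carbon across from the oxygen; its barrier and reaction energy count from that form alone. To name the molecules, partner A is `O=C(/[CH:1]=[S+:4]/[O-:6])C(F)(F)F`, which bears C1, S4 and O6, and partner B is `[CH:9]#[C:2]CCOC`, which bears C2 and C9.

What does the drawing itself settle? Two bonds form: C1-C2 and O6-C9. They close a ring that holds C1, S4, O6, C9 and C2. C1-S4 drops to a single bond. The triple bond C2-C9 becomes a double bond. C1 carries one hydrogen and a carbonyl group with a trifluoromethyl group on it. C2 carries a chain that ends in a methoxy group, and C9 carries one hydrogen.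

The drawing leaves the rest open. How long are the two new contacts at the saddle point? How far has each come? Which partner gives up electrons? How high is the climb, and where does the step end?

Take the distances. The optimised saddle point has C1-C2 at 2.29 Å and O6-C9 at 2.05 Å at the transition state. A distance is one measure of a bond, and the bond order is a second. For the second, charges are IAO charges and bond orders are Wiberg bond orders in the IAO basis, at B3LYP-D3(BJ)/def2-SVP. The bond order of C1-C2 at the transition state, 0.31, and that of O6-C9, 0.35, are about the same. How far is that on the way to the product? C1-C2 has covered 31% of the way to its product bond order at the transition state, and O6-C9 has covered 32% of the way to its product bond order. At the transition state, O6-C9 and C1-C2 are about equally far along.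

What of the bonds already present in the ring? The saddle point carries a C1-S4 bond order of 1.29 at the transition state, a C2-C9 bond order of 2.45 and an S4-O6 bond order of 1.17. Where between the two ends does this structure lie? The transition state is early, and along the path the bonds change in one stage.

Which partner gives electrons? Charge is the test here: partner B has given up 0.12 e of charge at the transition state, and partner A has taken up 0.12 e of charge at the transition state.

Now the height, and a single method deserves suspicion. The terms come ahead of any figure: unless something else is named, barriers are counted from the complex of the two partners and given in electronic energy, in the gas phase, at ωB97M-V/def2-TZVP//B3LYP-D3(BJ)/def2-SVP. In the calculation, level after level on the same structures (the saddle point and the minima on both sides, from B3LYP-D3(BJ)/def2-SVP), the barrier in electronic energy above the complex of the two partners in the gas phase reads 22.2 kcal/mol at B3LYP-D3(BJ)/def2-SVP, 27.5 kcal/mol at B3LYP-D3(BJ)/def2-TZVP, 21.3 kcal/mol at PBE0-D3(BJ)/def2-SVP, 27.3 kcal/mol at ωB97X-D/6-311+G(d,p) and 30.4 kcal/mol at ωB97M-V/def2-TZVP. Does a continuum medium disturb this? At B3LYP-D3(BJ)/def2-SVP, in electronic energy, the SMD (solvation model based on density) continuum model of acetonitrile in place of the gas phase raises the barrier, counted from the separated molecules, by 3.0 kcal/mol.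

Where does the step end? At `COCCC1=COS[C@@H]1C(=O)C(F)(F)F`, with a -45.5 kcal/mol reaction energy between the minima at the two ends of the path, in electronic energy at ωB97M-V/def2-TZVP//B3LYP-D3(BJ)/def2-SVP in the gas phase.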